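A: The forecaster saw the structures, the bonds that change, the level, the medium and the question. It saw no number from the calculation.

B: Then show me what it saw.

A: `[C@H]([C@H]1C(=O)N2[CH:7]/[C:5](S[C@H]12)=C/CO)(O)C.[CH:8](=[CH2:4])S(=O)(c1ccccc1)=O>>C(=[C:5]1\[C@H:7]([CH2:4][CH:8]S(c2ccccc2)(=O)=O)N2[C@@H]([C@@H]([C@@H](O)C)C2=O)S1)/CO`

B: What kind of step is this?

A: The step is an attack of a carbon radical on an alkene that carries an acceptor group.

B: Read the structures for me.

A: In the substrate, C7 carries the unpaired electron and is bonded to C5 and the ring nitrogen. C5 bears the exocyclic double bond. In the phenyl vinyl sulfone, C8 carries the sulfonyl group and C4 is the terminal carbon. C7-C4 forms, and C4-C8 turns into a single bond. The product has its unpaired electron on C8.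

B: What did the forecaster make of the radical at C7?

A: The forecaster reasoned that C7 would be strongly stabilised by allylic delocalisation and by the neighbouring lactam nitrogen. It argued that this nitrogen should donate unusually well in the bicyclic system. It thought such a radical would suit the polarised alkene.

B: And what did it set against that?

A: The forecaster thought that bonding at C7 would cost the allylic delocalisation. It reasoned that the sulfonyl group would offer the new radical only some stabilisation. The forecaster argued that C7 would have to pyramidalise within the fused rings at some cost. It also assumed that part of the binding between the two partners would be lost at the saddle point.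

B: Where did that leave the barrier and the forming bond?

A: The forecaster expected a barrier above that of a simple alkyl radical addition. It reasoned that the transition state should come somewhat later than for a reactive alkyl radical. The forecaster thought the forming C7-C4 bond should stay long there.

B: Now the calculation.

A: Both geometries and energies were produced by OrbMol v2, a neural network potential. For the energies, gas-phase electronic energy is meant, counted from the complex of both partners.

B: How high is the step?

A: The addition has a barrier of 9.9 kcal/mol. The blind guess of 10.5 kcal/mol for the barrier was 0.6 kcal/mol too high. One conformer and arrangement of the partners was followed, and a lower one may exist.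

B: And the reaction energy?

A: The step carries a -11.2 kcal/mol reaction energy, between the path's two minima.

B: What happens in the alkene?

A: The optimised structures have C4-C8 of length 1.32 Å at the path's start, C4-C8 at 1.37 Å at the saddle and C4-C8 at 1.48 Å at the path's product end.

B: And in the ring of the substrate?

A: There the geometries show C5-C7 at 1.40 Å at the start of the path, C5-C7 at 1.46 Å at the transition state and C5-C7 at 1.52 Å at the path's product end.

B: That leaves the new bond.

A: The calculation finds C7-C4 at 1.55 Å at the product end and C7-C4 at 2.13 Å at the saddle point. The forecast of 2.26 Å for C7-C4 lay 0.13 Å too long. The potential aims to copy ωB97M-V in def2-TZVPD. The drawing leaves out a hydrogen bond from a hydroxyl hydrogen of the substrate to a sulfonyl oxygen of the phenyl vinyl sulfone, present at the start.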